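Question: which bonds change in the step `C[S@:9](=[O:3])[CH2:1][CH2:7]C(F)(F)F>>C[S:9][OH:3].FC(F)(F)[CH:7]=[CH2:1]`, and what margin belongs to a further step of its class? In the reactant `C[S@:9](=[O:3])[CH2:1][CH2:7]C(F)(F)F`, S9 carries a methyl group, O3 and C1, while C7, joined to C1, carries a trifluoromethyl group, H7 and one further hydrogen. The step drawn here, read from left to right, is a sulfoxide syn elimination. The left side is this one sulfoxide, and the right side has two molecules. One is `C[S:9][OH:3]`, in which S9 bears the methyl group and O3, and O3 bears the former H7. The other is `[CH2:1]=[CH:7]C(F)(F)F`, an alkene with C1 as its methylene end and the trifluoromethyl group on C7. H7-O3 is the new bond. H7 passes from C7 to O3, and H7-C7 breaks. C1-S9 breaks as well, and C1 leaves sulfur. C7-C1 rises to a double bond, and S9-O3 drops to a single bond. S9 is a stereocentre in the reactant as drawn, and that mark is gone on the product side. Electronic energies in the gas phase are used throughout; a reaction energy is the difference between the separate, relaxed molecules of the two sides; the geometries come from B3LYP-D3(BJ)/def2-SVP and stay the same at both levels. The reaction energy of this step is 9.3 kcal/mol at B3LYP/def2-SVP, 14.9 kcal/mol at B3LYP-D3(BJ)/def2-SVP: a shift of +5.6 kcal/mol. In this class, with 87 steps counted, shifts run from +6.2 kcal/mol to +11.4 kcal/mol in eight cases of ten, with a median of +7.5 kcal/mol; among those counted, this step lies under that span. With a further step of this class in hand, its reaction energy at B3LYP/def2-SVP plus 7.5 kcal/mol stands for the one at B3LYP-D3(BJ)/def2-SVP, give or take 3.9 kcal/mol, as far as that span reaches from the median; what the margin covers is the shift's spread among the counted steps, not the error of either level. This step by the rule: 9.3 kcal/mol plus 7.5 kcal/mol comes to 16.8 kcal/mol; the calculation at B3LYP-D3(BJ)/def2-SVP has 14.9 kcal/mol, a gap of 1.9 kcal/mol, inside the margin; since the margin is the span's longer side, a step beyond the end nearer the median can still lie inside it.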